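Let us start at the board with what is drawn, and take our time over the atoms that react. On the left stands `C[N+:8](=[CH2:9])[N-:5]C(=O)C(F)(F)F`. N8 carries the formal positive charge, a methyl group and a double bond to C9, a methylene end. Next to it sits N5 with the formal negative charge, and N5 bears a carbonyl group whose carbon holds the trifluoromethyl group. So C9, N8 and N5 stand in a chain, with C9 and N5 at its ends. The partner is `C/[CH:1]=[CH:7]/CO`. Here C1 carries a methyl group and C7 carries a hydroxymethyl group, so each alkene carbon has one hydrogen and one substituent, and the two substituents stand trans across the double bond as drawn.

Written out in full, the step is `C[N+:8](=[CH2:9])[N-:5]C(=O)C(F)(F)F.C/[CH:1]=[CH:7]/CO>>C[N:8]1[CH2:9][C@@H:1](C)[C@H:7](CO)[N:5]1C(=O)C(F)(F)F`. As drawn, from left to right, this step is a 1,3-dipolar cycloaddition of an azomethine imine to an alkene.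

Reading across the arrow, the methylene end C9 meets the carbon with the methyl group, and N5, with its carbonyl group, meets the carbon with the hydroxymethyl group. The two new bonds are C9-C1 and N5-C7. C9-N8 drops to a single bond and C1-C7 drops to a single bond. The product as drawn holds a five-membered ring. The methyl group on N8, the carbonyl group on N5, the methyl group on C1 and the hydroxymethyl group on C7 all stay where they were. C1 and C7 each end up bearing four different groups, so the product as drawn holds two stereocentres. The path we follow runs through the exo transition state.

Two conventions before we follow it. Unless the sentence names something else, read every energy as electronic energy at B3LYP-D3(BJ)/def2-SVP in the gas phase and every barrier as measured from the complex of the two partners. The charges are IAO charges and the bond orders are of Wiberg's kind, in the IAO basis.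

We begin with C9-C1 and N5-C7: once 2% of the stretch of the path in which the bonds change lies behind, the electronic energy at B3LYP-D3(BJ)/def2-SVP in the gas phase has come to 6.8 kcal/mol above the complex of the two partners; C9-C1 measures 2.79 Å (bond order 0.06), N5-C7 measures 2.67 Å (0.05).

Where does the transition state lie? The transition state comes at 46% of the stretch of the path in which the bonds change. And how high does it stand? The calculation finds a 16.1 kcal/mol barrier above the complex of the two partners, in electronic energy at B3LYP-D3(BJ)/def2-SVP in the gas phase. Beside it stands a 19.4 kcal/mol barrier above the complex of the two partners, in electronic energy at ωB97M-V/def2-TZVP//B3LYP-D3(BJ)/def2-SVP in the gas phase. Is this transition state early or late? Early or late is judged here by the bond orders: on average the two forming bonds have come 36% of their way at the transition state (early under 40%, late over 60%), which makes it early; the place on the way, in per cent of the stretch, is a second measure. Along the path the bonds change in one stage.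

Back at C9-C1 and N5-C7, once 76% of the stretch of the path in which the bonds change lies behind, the electronic energy at B3LYP-D3(BJ)/def2-SVP in the gas phase has come to 1.0 kcal/mol above the complex of the two partners; C9-C1 measures 1.66 Å (bond order 0.88), N5-C7 measures 1.96 Å (0.64).

The point at 76% of that stretch is not the path's end: its energy stands 32.1 kcal/mol above the minimum at the product end of the path. For the step as drawn we arrive at a reaction energy of -31.1 kcal/mol between the minima at the two ends of the path, in electronic energy at B3LYP-D3(BJ)/def2-SVP in the gas phase.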